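What could the forecaster see, and what lay beyond its view? It had the structures, the bonds that change, the level, the medium and the question asked; it had no number of the calculation. The step as drawn is `C/[N+:2]([CH2-:3])=[CH:7]/[C:9](C)=O.c1cc(C[C:6]#[CH:4])co1>>C[N:2]1[CH2:3][C:6](Cc2ccoc2)=[CH:4][C@@H:7]1[C:9](C)=O`. The step drawn here, read from left to right, is a 1,3-dipolar cycloaddition of an azomethine ylide to an alkyne. Partner A is `[CH2-:3]/[N+:2](C)=[CH:7]\[C:9](C)=O`, which bears N2, C3, C7 and C9, and partner B is `[CH:4]#[C:6]Cc1ccoc1`, which bears C4 and C6.

What can be read off these drawings? In partner A, N2 bears the formal positive charge and a methyl group, C3 is a methylene end with the formal negative charge, and C7 is joined by a double bond to N2 and carries the acetyl group through C9. In partner B, C4 is the terminal alkyne carbon and C6 the internal one, and C6 carries a methylene link to a furan ring. The new bonds are C7-C4 and C3-C6, and both form in the same step. The drawn product holds a five-membered ring with one carbon-carbon double bond. The transition state in question has the acetyl carbonyl group s-cis to the N2-C7 double bond.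

What would someone with only this to go on make of it? The forecaster reasoned that the acetyl group would pull electron density out of the C7 terminus. It reasoned that the methylene end C3 should then be the more nucleophilic and softer terminus. The forecaster expected that end to lead the attack on C6, and C4 should pair with C7 only later along the path. The forecaster concluded that C3-C6 should be the shorter forming bond at the transition state, and that C7-C4 should be the longer one. The forecaster judged the ylide highly reactive and the alkyne a decent partner, and it inferred from this a figure for the barrier above the complex. The forecaster argued that two new sigma bonds should make the step strongly exothermic. It concluded that the transition state should sit early, with long forming bonds.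

Which of these can a calculation test, and on what terms? The terms have to be fixed before any height is named: unless something else is named, an energy here is an electronic energy at ωB97M-V/def2-TZVP on geometries from B3LYP-D3(BJ)/def2-SVP in the gas phase and a barrier is counted from the complex of the two partners. Is there one climb or several? The path runs in one stage. How high is that climb? The calculation gives a barrier of 11.8 kcal/mol in electronic energy above the complex of the two partners at ωB97M-V/def2-TZVP//B3LYP-D3(BJ)/def2-SVP in the gas phase. The blind forecast of 12.0 kcal/mol for the barrier in electronic energy above the complex of the two partners at ωB97M-V/def2-TZVP//B3LYP-D3(BJ)/def2-SVP in the gas phase proved 0.2 kcal/mol too high, which counts as a hit. Where does the path end? Next comes a reaction energy of -63.4 kcal/mol in electronic energy between the minima at the two ends of the path at ωB97M-V/def2-TZVP//B3LYP-D3(BJ)/def2-SVP in the gas phase.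

That leaves the geometry of the saddle point, and each new bond needs its own check. For the bond from C7 to the alkyne terminus, the optimised structure sets C7-C4 measuring 1.51 Å at the product end of the path beside C7-C4 measuring 2.50 Å at the transition state. The forecast of 2.45 Å for C7-C4 proved 0.05 Å too short, which counts as a hit. The bond from C3 to the internal alkyne carbon has its own pair, C3-C6 measuring 1.51 Å at the product end of the path and C3-C6 measuring 2.28 Å at the transition state. The forecast of 2.25 Å for C3-C6 proved 0.03 Å too short, which counts as a hit.

What did it cost to bring the partners to that geometry? The electronic distortion energy of partner A at B3LYP-D3(BJ)/def2-SVP in the gas phase, 9.4 kcal/mol, and that of partner B, 9.6 kcal/mol, are about the same. Against that cost the calculation sets an electronic interaction energy of -17.1 kcal/mol between the two distorted partners at the transition state at B3LYP-D3(BJ)/def2-SVP in the gas phase.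

Before charge and bonding can be weighed, their meaning has to be fixed: charges are IAO charges and bond orders are Wiberg bond orders in the IAO basis, at B3LYP-D3(BJ)/def2-SVP. Does charge pass between the partners? Partner A has given up 0.09 e of charge at the transition state, and partner B has taken up 0.09 e of charge at the transition state. Which orbital pairings are on offer? The frontier levels give a gap of 5.1 eV from the HOMO of partner B to the LUMO of partner A at B3LYP-D3(BJ)/def2-SVP and a gap of 5.3 eV from the HOMO of partner A to the LUMO of partner B at B3LYP-D3(BJ)/def2-SVP.

How much bonding stands between the partners at the saddle point? In the forming bonds the calculation finds C7-C4 with a bond order of 0.21 at the transition state and C3-C6 with a bond order of 0.29. Inside the two partners stand C4-C6 with a bond order of 2.57, C7-C9 with a bond order of 1.16 and C3-N2 with a bond order of 1.38. What share of the whole change does the bonding between the partners represent? C7-C4 stands at 20% of its change in bond order, and C3-C6 stands at 28% of its change in bond order. The two forming bonds have made 24% of their change in bond order on average, and the calculation adds a synchronicity of 0.83 at the transition state. How does the transition state sit along the path, then? The blind forecast that the transition state would be early holds: this is an early transition state.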